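Begin at the reactant end of the path, before any bond has started to change. The step as drawn runs `COC(=O)[C:11]1=[C:2](C(F)(F)F)[C@@H:4]2[C:9](F)=[CH:8][C@H:7]1[C:6](=O)[O:10]2>>O=[C:6]=[O:10].COC(=O)[c:11]1[cH:7][cH:8][c:9](F)[cH:4][c:2]1C(F)(F)F`. The step drawn here, read from left to right, is a retro-Diels-Alder loss of carbon dioxide from the bicyclic adduct of a 2-pyrone and an alkyne.

What is the reactant? It is a bicycle with two bridgehead carbons, C4 and C7, each carrying one hydrogen. Three bridges of two atoms join them. In one, C2 and C11 are joined by a double bond. In another, C9 and C8 are joined by a double bond. The third is O10 and C6, where C6 carries a carbonyl oxygen and O10-C6 is the single bond of a cyclic ester.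

What sits on and beside the atoms that change? C2 carries the trifluoromethyl group, C11 the methyl ester group and C9 a fluorine, while C8 carries a hydrogen. C4 has C2 and C9 as its carbon neighbours. C7 has C11 and C8 as its neighbours on the two carbon bridges, and C6 on the third.

Which bonds break? C7-C6 breaks and C4-O10 breaks, and these two cut the whole third bridge out of the bicycle. Between atoms that start unbonded, no bond forms. O10-C6 rises to a double bond, and C6 leaves with both oxygens as `O=C=O`.

What becomes of the carbons left behind? C4, C2, C11, C7, C8 and C9 are already a six-membered ring in the reactant, and this ring stays whole. C7-C8, C7-C11, C9-C4 and C4-C2 are drawn single in the reactant, and each gains double-bond character. C8-C9 and C11-C2 are drawn double in the reactant and stand as bonds of the benzene ring in the product.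

What does that product carry? It is `COC(=O)[c:11]1[cH:7][cH:8][c:9](F)[cH:4][c:2]1C(F)(F)F`, with the ester group still on C11, the trifluoromethyl group on C2 and the fluorine on C9. C4, C7 and C8 each carry a hydrogen.

A bond's progress is the share made of its change in Wiberg bond order from end to end of the path; the energies, electronic, in the gas phase, at B3LYP-D3(BJ)/def2-SVP, count from the minimum at the reactant end of the path. The barrier comes to 16.5 kcal/mol, the reaction energy to -56.8 kcal/mol. The saddle point in numbers: C7-C6 1.78 Å (bond order 0.61) and C4-O10 1.89 Å (bond order 0.47).

The 372 steps of its class, computed alike, have a median of 39% for how far the two breaking bonds have come at the saddle point, and eight of ten lie between 36% and 41%; here it is 40% on the mean: this step lies at the upper edge of that span, within a point of its end. Cut in two at their median reaction energy, -53.4 kcal/mol, these steps stand so: the more downhill half has its saddle points at a median of 39%, the other half at 39%: within a point of each other: in this class the two halves do not part; this step is of the more downhill half. Three classes computed alike, in the order of their median reaction energies, each with that median and with the median of how far the bonds have come at its saddle points: this step's class, 372 steps: -53.4 kcal/mol, 39%; a 1,3-dipolar cycloaddition of an azimine to an alkene, 227 steps: -29.2 kcal/mol, 38%; a [1,7]-sigmatropic hydrogen shift, 381 steps: -0.7 kcal/mol, 50%. Over the steps of this step's class the bond in C7-C6's place is the further along at the saddle point in 0 of every 100, the one in C4-O10's place in 83; in 17 the two are level or no call can be made; in this step C4-O10 is the further along. Within 3 points of the median of this step's class: there lie eight of ten or more of its steps, and so much a next step of the class has to allow for.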